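`C=C[N:3]=[N+:1]=[N-:2].CCOC(=O)[CH:6]=[C:7](C)C`

Five atoms make up the ring in which the bonds change: N3, N1 and N2 from one molecule, C6 and C7 from the other. Written out, the step is `C=C[N:3]=[N+:1]=[N-:2].CCOC(=O)[CH:6]=[C:7](C)C>>C=C[N:3]1[N:1]=[N:2][C:7](C)(C)[C@H:6]1C(=O)OCC`. As drawn, from left to right, this step is a 1,3-dipolar cycloaddition of an azide to an alkene.

Now each side on its own. The azide `C=C[N:3]=[N+:1]=[N-:2]` is a chain of three nitrogens. N3 carries the vinyl group and is double-bonded to N1, N1 has the formal positive charge, and N2 at the open end has the formal negative charge. The alkene `CCOC(=O)[CH:6]=[C:7](C)C` has its double bond between C6 and C7. C6 bears one hydrogen and the ethyl ester group, and C7 bears two methyl groups. The product `C=C[N:3]1[N:1]=[N:2][C:7](C)(C)[C@H:6]1C(=O)OCC` holds a five-membered ring. Going round it: N3, N1, N2, C7, C6, and back to N3. N3 keeps the vinyl group, C6 keeps the ester group and its hydrogen, and C7 keeps both methyl groups. The formal charges on N1 and N2 are gone.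

Two bonds form: N3-C6 and N2-C7. N3-N1 drops to a single bond. C6-C7 drops to a single bond as well. N1-N2 is drawn double on both sides. So the nitrogen with the vinyl group meets the carbon with the ester group, and the nitrogen at the open end meets the carbon with the two methyl groups.

Conventions for these notes: energies are given in electronic energy at B3LYP-D3(BJ)/def2-SVP in the gas phase and a barrier is counted from the complex of the two partners, unless something else is named. Likewise, charges are IAO charges and bond orders are Wiberg bond orders in the IAO basis.

Now along the path, from the reactant end. Take N3-C6 and N2-C7: at 26% of the stretch of the path in which the bonds change, the electronic energy at B3LYP-D3(BJ)/def2-SVP in the gas phase is 19.5 kcal/mol above the complex of the two partners, with N3-C6 at 2.33 Å (bond order 0.15), N2-C7 at 2.26 Å (0.20).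

Where does the transition state lie? The transition state comes at 44% of the stretch of the path in which the bonds change. Judged by how far the bond changes have come at the transition state, 38% on average (under 40% early, over 60% late), the transition state is early; the per cent of the stretch says where it lies on the way, which is another measure. Along the path the bonds change in one stage. The transition state is s-cis: the non-reacting carbonyl group on C6 has its oxygen on the same side of its bond to C6 as the double bond C6-C7.

What is the climb to the transition state? The calculation gives a barrier that comes to 22.4 kcal/mol in electronic energy above the complex of the two partners at B3LYP-D3(BJ)/def2-SVP in the gas phase. Beside it stands a barrier that comes to 26.8 kcal/mol in electronic energy above the complex of the two partners at ωB97M-V/def2-TZVP//B3LYP-D3(BJ)/def2-SVP in the gas phase.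

Past the transition state, where do N3-C6 and N2-C7 stand, and what is the energy there? At 77% of the stretch of the path in which the bonds change, the electronic energy at B3LYP-D3(BJ)/def2-SVP in the gas phase is 10.0 kcal/mol above the complex of the two partners, with N3-C6 at 1.85 Å (bond order 0.69), N2-C7 at 1.67 Å (0.81). The path goes on beyond the point at 77% of that stretch: the energy there is still 27.1 kcal/mol above the minimum at the product end of the path. The step comes with a reaction energy of -17.1 kcal/mol in electronic energy between the minima at the two ends of the path at B3LYP-D3(BJ)/def2-SVP in the gas phase.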